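The bonds of this step change in a ring of four reacting atoms at the saddle point, and the reaction is `[H]/N=[CH:6]/[NH2:1].N[CH:3]=[CH2:8]>>[H]/N=[CH:6]/[CH2:8][CH:3](N)[NH2:1]`. A carbon-carbon bond forms, a carbon-nitrogen bond forms, a carbon-nitrogen bond breaks and a carbon-carbon double bond becomes a single bond: this pattern the step shares with the other members of its class, steps that start from two molecules, all from a public data set, all recomputed at one level. Of a structure only the changing bonds, and which of them have an atom in common, decide on membership; 10 non-hydrogen atoms is the largest member's size.

One molecule is formamidine: C6 carries one hydrogen, a double bond to an imine nitrogen with its own hydrogen, and a single bond to N1, an amino nitrogen with two hydrogens. The other is vinylamine: C3 and C8 are joined by a carbon-carbon double bond, C3 carries an amino group and one hydrogen, and C8 is a methylene end. Each molecule brings two reacting atoms to the ring at the saddle point: N1 and C6 from formamidine, C3 and C8 from vinylamine. Two bonds form between the molecules. C6-C8 forms between the amidine carbon and the methylene end, and N1-C3 forms between the amino nitrogen and the carbon that carries the amino group of vinylamine. In the same step N1-C6 breaks and C3-C8 drops to a single bond. The product is an open chain: C6 now bears the imine nitrogen, one hydrogen and C8; C8 is a methylene link to C3; C3 now bears two amino groups, one of them N1, and one hydrogen.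

The two barriers told here count from the separated molecules; in this class two molecules meet at the saddle point; all at B3LYP-D3(BJ)/def2-SVP in the gas phase, the geometries and harmonic frequencies too. The zero-point energy is the vibrational energy left at absolute zero; the saddle point's share less the starting point's is added to the electronic barrier. The electronic barrier of this step, 52.4 kcal/mol, becomes 53.7 kcal/mol with zero-point energy: the correction amounts to +1.3 kcal/mol. +1.1 kcal/mol is the median correction over 210 of the class's steps, and +0.3 kcal/mol to +1.9 kcal/mol holds four in five of them; the step told here lies inside that range. On a further step of the class add 1.1 kcal/mol to the electronic barrier and keep a margin of 0.8 kcal/mol: that held in at least four of five counted steps. Tried on this step: 52.4 kcal/mol and 1.1 kcal/mol add up to 53.5 kcal/mol; the calculation gives 53.7 kcal/mol: 0.2 kcal/mol off, inside the margin.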